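Let us start with what stands on the board. The reactant is `[H]/N=C(/N)CC=C(N)N`, and with labels it reads `[H]/N=[C:8](\C[CH:6]=[C:7](N)N)[NH2:2]`. C8 is the amidine carbon: it carries an imine nitrogen by a double bond, the amino group N2, and a methylene group. That methylene leads on to C6, an alkene carbon with one hydrogen, and C6 is doubly bonded to C7, which bears two amino groups. The product is `[H]/N=[C:8]1\C[C@@H:6]1[C:7](N)(N)[NH2:2]`. There C8, the methylene carbon and C6 make up a ring of three carbons with the imine still on C8, and C7 hangs outside it with three amino groups. Reading one drawing against the other: C8-C6 forms, C7-N2 forms, C8-N2 breaks, and C7-C6 drops to a single bond. At the saddle point the reacting atoms C8, C6, C7 and N2 form a ring of four atoms.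

What would one expect from the drawings alone? The forecaster reasoned that the two amino groups on C7 push density onto C6 and that C6 would therefore be the nucleophilic carbon. It reasoned that the amidine carbon would be the electrophilic partner, so that the ring closure should come first. The forecaster pictured C7 turning cationic as its double bond goes, and it thought that the amino group would then be pushed off C8 and caught by C7. The path should thus run in two stages through one transition state, with ring closure expected ahead of the amino shift. The forecaster judged that the product should lie above the reactant, and it concluded that the transition state should come late. It also committed to a value for the barrier.

Now we walk the path. Two conventions are needed. On energies: energies are given in electronic energy at B3LYP-D3(BJ)/def2-SVP in the gas phase, unless something else is named, and a barrier is counted from the minimum at the reactant end of the path. On bonding: by bond order is meant the Wiberg bond order in the IAO basis.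

We begin at the reactant end and look at the two gaps that have to close and at the amino group still sitting on C8: at 1% of the stretch of the path in which the bonds change the electronic energy at B3LYP-D3(BJ)/def2-SVP in the gas phase is 27.8 kcal/mol above the minimum at the reactant end of the path, with C8-C6 at 2.33 Å (bond order 0.04), C7-N2 at 2.44 Å (0.03), C8-N2 at 1.42 Å (1.05).

Next we go to the top of the profile and look at the same three contacts around the ring of four. The transition state lies at 64% of the stretch of the path in which the bonds change. There the calculation finds that at 64% of the stretch of the path in which the bonds change the electronic energy at B3LYP-D3(BJ)/def2-SVP in the gas phase is 80.2 kcal/mol above the minimum at the reactant end of the path, with C8-C6 at 1.71 Å (bond order 0.65), C7-N2 at 1.57 Å (0.80), C8-N2 at 1.63 Å (0.69).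

Where does that place the saddle point? The blind forecast that the transition state would be late holds: judged by how far the bond changes have come, the transition state is late.

Now the sequence of events, starting with the nitrogen. Along the path C7-N2 changes before C8-N2. For the two new bonds, along the path C8-C6 lags behind C7-N2. So the forecast that the ring would close before C7 caught the amino group does not hold. The blind forecast that C8-C6 would change before C8-N2 along the path has the numbers leaning for it: at the saddle point they put C8-C6 ahead of C8-N2, though not by enough on every measure for a firm call. And for the form of the path as a whole, the forecast that the path would run in two stages does not hold: along the path the bonds change in one stage.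

That leaves the height. The path's own summit corresponds to a barrier in electronic energy above the minimum at the reactant end of the path at B3LYP-D3(BJ)/def2-SVP in the gas phase that comes to 80.2 kcal/mol. On the same geometries the second method yields a barrier in electronic energy above the minimum at the reactant end of the path at ωB97M-V/def2-TZVP//B3LYP-D3(BJ)/def2-SVP in the gas phase that comes to 76.5 kcal/mol. The blind forecast of 52.0 kcal/mol for the barrier in electronic energy above the minimum at the reactant end of the path at B3LYP-D3(BJ)/def2-SVP in the gas phase came out 28.2 kcal/mol too low.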